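Notes to self, reaction first: `CC(=O)[N-:6]/[N+:1](C)=[N:2]/C.COC[CH:9]=[CH2:3]>>COC[C@H:9]1[N:2](C)[N:1](C)[N:6](C(C)=O)[CH2:3]1`.

The forecaster pictured a three-nitrogen dipole meeting a plain terminal alkene, with the two ends of the dipole closing onto the two alkene carbons unequally.

As drawn, from left to right, this step is a 1,3-dipolar cycloaddition of an azimine to an alkene.

Partner A is `C/[N:2]=[N+:1](\C)[N-:6]C(C)=O`, which bears N1, N2 and N6, and partner B is `[CH2:3]=[CH:9]COC`, which bears C3 and C9.

Reading the drawing: N1 sits in the middle of the chain, carries a methyl group and has the formal positive charge. N6 has the formal negative charge and bears the acetyl group. N2 bears a methyl group and is double-bonded to N1. On the alkene, C9 carries the methoxymethyl group and C3 is the methylene end. Two bonds form, N2-C9 and N6-C3. N2-N1 drops to a single bond, and C9-C3 drops to a single bond as well. The product is a five-membered ring of three nitrogens and two carbons.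

Back to the reasoning from the structures alone. The forecaster reasoned that the acetyl group would temper the nucleophilicity of N6, and that N6 would still be the more electron-rich terminus. It reasoned that N2 with its methyl group would be the more electrophilic end. The forecaster judged that C3 would be the more open site for attack, and that C9 would tolerate partial positive character better next to the methoxymethyl group. From this the forecaster expected N6-C3 to be the shorter and more advanced bond at the transition state, with N2-C9 the longer one. The forecaster assumed that a dipole of no special stabilisation and an unactivated alkene would rely on orbital overlap and not on strong charge transfer. It expected the barrier to sit above that of the most reactive dipoles. The forecaster also expected both forming bonds to be still long and the alkene only slightly pyramidalized, which would place the transition state early.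

Now the calculation, geometry first. The optimised structure has N2-C9 measuring 2.13 Å at the transition state. The forecast of 2.35 Å for N2-C9 is 0.22 Å longer than the calculated value. Moving to the other forming bond, the saddle-point geometry has N6-C3 measuring 2.13 Å. The forecast of 2.15 Å for N6-C3 is 0.02 Å longer than the calculated value and counts as a hit.

Next, how far the bonding has come, with one convention to keep in mind: charges are IAO charges and bond orders are Wiberg bond orders in the IAO basis, at B3LYP-D3(BJ)/def2-SVP. The computed structure carries an N2-C9 bond order of 0.38 at the transition state and an N6-C3 bond order of 0.35. The two forming bonds have made 37% of their change in bond order on average. The blind forecast that the transition state would be early holds: the transition state is early.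

As for the balance between the two forming bonds, at the transition state, N2-C9 and N6-C3 are about equally far along. The computed path adds one thing on its overall course: along the path the bonds change in one stage.

Energies come next, so the convention for them goes here. Unless something else is named, an energy here is an electronic energy with zero-point energy at PBE0-D3(BJ)/def2-TZVP on geometries from B3LYP-D3(BJ)/def2-SVP in the gas phase, and a barrier is counted from the separated molecules. What does it cost to reshape the two partners? The electronic distortion energy of partner B at B3LYP-D3(BJ)/def2-SVP in the gas phase, 8.2 kcal/mol, is smaller than that of partner A, 9.4 kcal/mol. Against that cost stands an electronic interaction energy of -14.2 kcal/mol between the two distorted partners at the transition state at B3LYP-D3(BJ)/def2-SVP in the gas phase. For the frontier orbitals, the gap from the HOMO of partner A to the LUMO of partner B at B3LYP-D3(BJ)/def2-SVP, 6.7 eV, is larger than the gap from the HOMO of partner B to the LUMO of partner A at B3LYP-D3(BJ)/def2-SVP, 5.0 eV. Across the whole step, the calculation arrives at a reaction energy of -42.2 kcal/mol in electronic energy with zero-point energy between the separate, relaxed molecules of the two sides at PBE0-D3(BJ)/def2-TZVP//B3LYP-D3(BJ)/def2-SVP in the gas phase.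

Last question: how high is the climb, level by level? The barrier in electronic energy with zero-point energy above the separated molecules in the gas phase, always with the saddle point and the minima on both sides as optimised at B3LYP-D3(BJ)/def2-SVP, comes to 5.5 kcal/mol at B3LYP-D3(BJ)/def2-SVP, 4.7 kcal/mol at PBE0-D3(BJ)/def2-SVP, 8.2 kcal/mol at ωB97X-D/def2-SVP, 14.5 kcal/mol at ωB97X-D/def2-TZVP and 10.7 kcal/mol at PBE0-D3(BJ)/def2-TZVP. The blind forecast of 16.0 kcal/mol for the barrier in electronic energy with zero-point energy above the separated molecules at PBE0-D3(BJ)/def2-TZVP//B3LYP-D3(BJ)/def2-SVP in the gas phase lies 5.3 kcal/mol over the calculated value.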